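`C[N:1](C)Cc1ccoc1.C[CH2:9][F:5]`

N1 in `C[N:1](C)Cc1ccoc1` is an amine nitrogen with three carbon neighbours: two methyl groups and a methylene group, and that methylene group leads on to a furan ring. The ring holds five atoms, one of them oxygen. C9 in `C[CH2:9][F:5]` is a methylene carbon that carries a methyl group and F5.

The step as drawn is `C[N:1](C)Cc1ccoc1.C[CH2:9][F:5]>>C[N+:1](C)(Cc1ccoc1)[CH2:9]C.[F-:5]`. The step drawn here, read from left to right, is a Menshutkin reaction (an amine with an alkyl halide).

Reading the two sides against each other, N1-C9 forms and C9-F5 breaks. N1 ends with four carbon neighbours and a formal positive charge, and F5 stands alone as fluoride with a formal negative charge. The furan ring and the two methyl groups on N1 are the same on both sides.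

From these structures one would expect a single displacement at C9, with no intermediate on the way. The forecaster reasoned that a primary carbon should offer the nitrogen an open way in from the back. The forecaster judged the carbon-fluorine bond strong and fluoride a poor leaving group. It reasoned that the transition state should therefore be late. The nitrogen should have to come close before fluorine departs, and the forecaster concluded that N1-C9 should change before C9-F5. The forecaster inferred the height of the barrier from the tertiary amine and the primary carbon bearing fluorine.

Two conventions come in here. Energies are given in electronic energy at B3LYP-D3(BJ)/ma-def2-SVP (with p functions on hydrogen) in a conductor-like polarizable continuum model of acetonitrile, unless something else is named, and a barrier is counted from the complex of the two partners; the geometries were optimised in that medium too. Bond orders are Wiberg bond orders in the IAO basis and charges are IAO charges.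

In how many stages does the path run? The blind forecast that the path would run in one stage holds: the path runs in one stage.

Where does the transition state lie? The transition state comes at 47% of the stretch of the path in which the bonds change. N1, C9 and F5 are the atoms to look at here, and 47% into the stretch of the path in which the bonds change, the electronic energy at B3LYP-D3(BJ)/ma-def2-SVP (with p functions on hydrogen) in a conductor-like polarizable continuum model of acetonitrile stands at 21.2 kcal/mol above the complex of the two partners; N1-C9 is 2.14 Å long (bond order 0.38), C9-F5 is 1.93 Å long (0.36). On its position: the blind forecast that the transition state would be late does not hold: judged by how far the bond changes have come, the transition state is central.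

How high is that saddle point? The calculation gives a barrier in electronic energy above the complex of the two partners at B3LYP-D3(BJ)/ma-def2-SVP (with p functions on hydrogen) in a conductor-like polarizable continuum model of acetonitrile that comes to 21.2 kcal/mol. Beside it stands a barrier in electronic energy above the complex of the two partners at ωB97M-V/def2-TZVP//B3LYP-D3(BJ)/ma-def2-SVP (with p functions on hydrogen) in a conductor-like polarizable continuum model of acetonitrile that comes to 27.5 kcal/mol. The blind forecast of 31.0 kcal/mol for the barrier in electronic energy above the complex of the two partners at B3LYP-D3(BJ)/ma-def2-SVP (with p functions on hydrogen) in a conductor-like polarizable continuum model of acetonitrile was 9.8 kcal/mol too high.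

Do the two bonds change together or one after the other? The blind forecast that N1-C9 would change before C9-F5 along the path has the numbers leaning against it: the bond orders at the transition state put the breaking of C9-F5 ahead, though the lead is not wide enough on every measure for a firm call.

Beyond the transition state, N1-C9 and C9-F5 are again the bonds to look at, and 94% into the stretch of the path in which the bonds change, the electronic energy at B3LYP-D3(BJ)/ma-def2-SVP (with p functions on hydrogen) in a conductor-like polarizable continuum model of acetonitrile stands at 5.3 kcal/mol above the complex of the two partners; N1-C9 is 1.69 Å long (bond order 0.81), C9-F5 is 2.38 Å long (0.05). The point at 94% of that stretch is not the path's end: its energy stands 14.0 kcal/mol above the minimum at the product end of the path. The calculation finds a reaction energy of -8.7 kcal/mol in electronic energy between the minima at the two ends of the path at B3LYP-D3(BJ)/ma-def2-SVP (with p functions on hydrogen) in a conductor-like polarizable continuum model of acetonitrile.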